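In `CCC[c:3]1[n:4][n:5](C)[c:8](=O)[o:1]1>>CCC[C:3]#[N+:4][N-:5]C.O=[C:8]=[O:1]`, C3-O1 and N5-C8 are the two bonds that break, and no bond forms between atoms that were apart in the reactant. The reactant is a neutral five-membered ring of two carbons, two adjacent nitrogens and one oxygen. Going round it, O1 is singly bonded to C3, C3 is joined to N4 by a double bond as drawn, N4 is singly bonded to N5, N5 is singly bonded to C8, and C8 closes the ring back to O1 by a single bond. C8 is a carbonyl carbon: besides its two ring neighbours it bears an exocyclic oxygen through a double bond. C3 carries an unbranched propyl group, N5 carries a methyl group, and N4 carries no group at all. With both ring bonds broken, the ring is gone and two molecules stand in its place. C8-O1 rises to a double bond, and C8 is the centre of carbon dioxide. In the second product, an open chain, C3-N4 rises to a triple bond, N4 bears a formal positive charge and N5 a formal negative charge. For this reaction's class there is a card (the numbers of one class's reactions, counted together), made from 34 reactions that we computed ourselves; as drawn, each is a loss of carbon dioxide from a 1,3,4-oxadiazol-2(3H)-one to a nitrile imine; all of them start from a 3-methyl-1,3,4-oxadiazol-2-one with a group at position 5, a 3-ethyl-1,3,4-oxadiazol-2-one with a carbon group at position 5, a 5-methyl or 5-phenyl-1,3,4-oxadiazol-2-one with a group on nitrogen 3, or a 5-methyl-3-phenyl-1,3,4-oxadiazol-2-one with a group in the meta position. Energies are electronic energies at ωB97M-V/def2-TZVP//B3LYP-D3(BJ)/def2-SVP in the gas phase; a barrier counts from the minimum at the reactant end of the path. With 58.8 kcal/mol as their median, eight of ten of the card's barriers fall between 57.0 kcal/mol and 61.1 kcal/mol. As an estimate for a member left out, the median of the others has a mean absolute error of 1.6 kcal/mol; for 79% of the members it lies within two kcal/mol. Without this reaction in the count the card's median, its estimate, is 58.8 kcal/mol. For this reaction the calculation gives a barrier of 58.6 kcal/mol. The range of eight in ten of the card's barriers has this one inside it. By 0.2 kcal/mol the estimate is too high: a miss smaller than the card's mean error, 1.6 kcal/mol. At the saddle point, for C3-O1 eight of ten of the card's reactions have 2.30 Å to 2.52 Å, the card estimates 2.47 Å, and the calculation gives 2.50 Å; for N5-C8 eight of ten of the card's reactions have 1.65 Å to 1.76 Å, the card estimates 1.67 Å, and the calculation gives 1.64 Å.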